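In `CN1[CH2:8][CH:9]=[C:6](Cc2ccccc2)[CH2:7]1>>Cn1[cH:8][cH:9][c:6](Cc2ccccc2)[cH:7]1.[H][H]` the ring of the reactant is five-membered and holds a nitrogen that carries a methyl group. C7 and C8 stand on either side of that nitrogen, and each bears one of the hydrogens that leave: H7 on C7 and H8 on C8. C6 carries a benzyl group and is joined to C9 by the drawn double bond, and C9 bears one hydrogen. C6 is bonded to C7, so the benzyl group stands on a direct neighbour of a carbon that gives up a hydrogen. On the way to the products, C8-H8 and C7-H7 break and H8-H7 forms. C8-C9 gains double-bond character, C6-C7 gains double-bond character, and C9-C6 drops to a single bond. As drawn, from left to right, this step is a loss of dihydrogen from a five-membered ring (a 1,4-elimination across the ring).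

The saddle point of this step and the minima on both sides were optimised at B3LYP-D3(BJ)/def2-SVP, and every other level named below is a single point on those geometries. How high is the barrier at that level? What energy separates the two sides of the reaction? And what do the other levels give for both quantities? Energies are given in electronic energy at B3LYP-D3(BJ)/def2-SVP in the gas phase, unless something else is named, and a barrier is counted from the reactant at its lowest located minimum. For the step as drawn, the calculation gives a barrier in electronic energy above the reactant at its lowest located minimum at B3LYP-D3(BJ)/def2-SVP in the gas phase that comes to 46.2 kcal/mol. The whole step carries a 5.9 kcal/mol reaction energy in electronic energy between the separate, relaxed molecules of the two sides at B3LYP-D3(BJ)/def2-SVP in the gas phase. Each shift named below is counted against that starting level.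

The single points begin with a level that keeps the same basis set. What does it give for the climb to the saddle point, and what for the two sides of the reaction? This single point yields a barrier in electronic energy above the reactant at its lowest located minimum at PBE0-D3(BJ)/def2-SVP//B3LYP-D3(BJ)/def2-SVP in the gas phase that comes to 45.4 kcal/mol. Beside it stands an 8.8 kcal/mol reaction energy in electronic energy between the separate, relaxed molecules of the two sides at PBE0-D3(BJ)/def2-SVP//B3LYP-D3(BJ)/def2-SVP in the gas phase. Set against B3LYP-D3(BJ)/def2-SVP, PBE0-D3(BJ)/def2-SVP//B3LYP-D3(BJ)/def2-SVP moves the barrier, counted from the reactant at its lowest located minimum, by 0.8 kcal/mol, which counts as about the same, both in electronic energy in the gas phase.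

The next two levels share one basis set. What does each of them give for the two quantities? The first of the pair returns a barrier in electronic energy above the reactant at its lowest located minimum at M06-2X/6-311+G(d,p)//B3LYP-D3(BJ)/def2-SVP in the gas phase that comes to 49.6 kcal/mol. For the two sides it returns a 6.6 kcal/mol reaction energy in electronic energy between the separate, relaxed molecules of the two sides at M06-2X/6-311+G(d,p)//B3LYP-D3(BJ)/def2-SVP in the gas phase. Set against B3LYP-D3(BJ)/def2-SVP, M06-2X/6-311+G(d,p)//B3LYP-D3(BJ)/def2-SVP raises the barrier, counted from the reactant at its lowest located minimum, by 3.4 kcal/mol, both in electronic energy in the gas phase. The second of the pair returns a barrier in electronic energy above the reactant at its lowest located minimum at ωB97X-D/6-311+G(d,p)//B3LYP-D3(BJ)/def2-SVP in the gas phase that comes to 50.3 kcal/mol. The two sides here are separated by a 9.0 kcal/mol reaction energy in electronic energy between the separate, relaxed molecules of the two sides at ωB97X-D/6-311+G(d,p)//B3LYP-D3(BJ)/def2-SVP in the gas phase. Set against B3LYP-D3(BJ)/def2-SVP, ωB97X-D/6-311+G(d,p)//B3LYP-D3(BJ)/def2-SVP raises the barrier, counted from the reactant at its lowest located minimum, by 4.0 kcal/mol, both in electronic energy in the gas phase.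

A last level remains, which changes only the basis set of the level before it. What do the two quantities come to there? This final single point arrives at a barrier in electronic energy above the reactant at its lowest located minimum at ωB97X-D/def2-TZVP//B3LYP-D3(BJ)/def2-SVP in the gas phase that comes to 49.9 kcal/mol. The whole step here carries a 7.7 kcal/mol reaction energy in electronic energy between the separate, relaxed molecules of the two sides at ωB97X-D/def2-TZVP//B3LYP-D3(BJ)/def2-SVP in the gas phase. Set against B3LYP-D3(BJ)/def2-SVP, ωB97X-D/def2-TZVP//B3LYP-D3(BJ)/def2-SVP raises the barrier, counted from the reactant at its lowest located minimum, by 3.7 kcal/mol, both in electronic energy in the gas phase.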